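What the structures show as drawn: `C/[CH:8]=[CH:2]/[CH:1]=[CH:9]/CO.CNC(=O)[CH:6]=[CH2:4]>>CNC(=O)[C@H:6]1[C@@H:8](C)[CH:2]=[CH:1][C@@H:9](CO)[CH2:4]1`. C8 carries a methyl group and C9 a hydroxymethyl group, so both ends of the diene are substituted. The inner carbons C2 and C1 carry only hydrogen. On the other partner, C6 bears the methylcarbamoyl group and C4 is a bare methylene end. C8-C6 and C9-C4 form, C8-C2, C1-C9 and C6-C4 drop to single bonds, and C2-C1 rises to a double bond. A six-membered ring closes in the product. As drawn, from left to right, this step is a Diels-Alder reaction. The transition state is endo.

The forecaster judged the diene modestly electron rich and the amide a weak acceptor. It expected only mild polarization between the partners. The barrier should sit somewhat above that of an unsubstituted diene, with substituents on both ends pressing on the forming bonds. The methyl group on C8 should matter most. For the energy of the whole step, the forecaster reasoned that converting pi bonds into sigma bonds would release a great deal of energy. It expected lost conjugation to be only partly made up by the ring. The substituents at the new stereocentres should trim the gain slightly.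

So how high is the saddle point? For all that comes next, unless something else is named, barriers are counted from the separated molecules and given in electronic energy, in the gas phase, at ωB97M-V/def2-TZVP//B3LYP-D3(BJ)/def2-SVP. The calculation gives a barrier of 16.5 kcal/mol in electronic energy above the separated molecules at ωB97M-V/def2-TZVP//B3LYP-D3(BJ)/def2-SVP in the gas phase. The blind forecast of 19.5 kcal/mol for the barrier in electronic energy above the separated molecules at ωB97M-V/def2-TZVP//B3LYP-D3(BJ)/def2-SVP in the gas phase was 3.0 kcal/mol too high.

Now up the ladder of energy kinds. The next rung has a barrier of 18.7 kcal/mol in electronic energy with zero-point energy above the separated molecules at ωB97M-V/def2-TZVP//B3LYP-D3(BJ)/def2-SVP in the gas phase. Thermal terms bring a barrier of 17.5 kcal/mol in enthalpy above the separated molecules at ωB97M-V/def2-TZVP//B3LYP-D3(BJ)/def2-SVP in the gas phase. The step to free energy brings a barrier of 33.0 kcal/mol in free energy (harmonic, 1 atm) above the separated molecules at ωB97M-V/def2-TZVP//B3LYP-D3(BJ)/def2-SVP in the gas phase. Low modes after Grimme means that each vibration's entropy lies between that of a harmonic oscillator and that of a free rotor, the softer the vibration the closer to the rotor, while zero-point energy and enthalpy stay harmonic. That treatment yields a barrier of 33.4 kcal/mol in free energy (low modes after Grimme, 1 atm) above the separated molecules at ωB97M-V/def2-TZVP//B3LYP-D3(BJ)/def2-SVP in the gas phase. Changing the standard state yields a barrier of 31.1 kcal/mol in free energy (harmonic, 1 M) above the separated molecules at ωB97M-V/def2-TZVP//B3LYP-D3(BJ)/def2-SVP in the gas phase. With both changes in place, the entry is a barrier of 31.5 kcal/mol in free energy (low modes after Grimme, 1 M) above the separated molecules at ωB97M-V/def2-TZVP//B3LYP-D3(BJ)/def2-SVP in the gas phase.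

The other possible zero is the complex that the partners form. How far apart do the two zeros lie? Counted from the complex of the two partners the barrier in electronic energy at B3LYP-D3(BJ)/def2-SVP in the gas phase is 11.9 kcal/mol higher than counted from the separated molecules. The depth of the complex is no sharp number here: in a double-zeta basis close partners borrow each other's basis functions, and that lowers both the complex and the transition state by a few kcal/mol against the separated molecules.

Now back to the barrier from that second zero. Here the calculation has a barrier of 25.1 kcal/mol in electronic energy above the complex of the two partners at ωB97M-V/def2-TZVP//B3LYP-D3(BJ)/def2-SVP in the gas phase. The free-energy entry from the same zero is a barrier of 28.9 kcal/mol in free energy (harmonic, 1 M) above the complex of the two partners at ωB97M-V/def2-TZVP//B3LYP-D3(BJ)/def2-SVP in the gas phase.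

Where does the step lead? The two sides show a reaction energy of -42.9 kcal/mol in electronic energy between the separate, relaxed molecules of the two sides at ωB97M-V/def2-TZVP//B3LYP-D3(BJ)/def2-SVP in the gas phase. The blind forecast of -36.0 kcal/mol for the reaction energy in electronic energy between the separate, relaxed molecules of the two sides at ωB97M-V/def2-TZVP//B3LYP-D3(BJ)/def2-SVP in the gas phase was 6.9 kcal/mol too high. The path has a reaction energy of -34.2 kcal/mol in electronic energy between the minima at the two ends of the path at ωB97M-V/def2-TZVP//B3LYP-D3(BJ)/def2-SVP in the gas phase. Its ends also show a reaction energy of -31.9 kcal/mol in electronic energy between the minima at the two ends of the path at B3LYP-D3(BJ)/def2-SVP in the gas phase.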